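The question asks which bonds change between the labelled atoms of this step and which groups sit at those atoms. In the reactant, `C/[N:3]=[C:7](\C)[O:4][C:8](=O)c1ccncc1`, N3 carries a methyl group and is double-bonded to C7; C7 bears a second methyl group and O4; O4 is bonded to C8, the carbon of a carbonyl group whose other substituent is a pyridine ring, attached through the ring carbon opposite the ring nitrogen. This reactant is an isoimide. The product, `C[N:3]([C:7](C)=[O:4])[C:8](=O)c1ccncc1`, is an imide, in which N3 is bonded to a methyl group, to the acetyl group through C7 and to the pyridine-bearing carbonyl group through C8. The step drawn here, read from left to right, is a Mumm rearrangement. In the reactant, the reacting atoms form the chain N3, C7, O4, C8. The carbonyl carbon C8 passes from O4 to N3: the N3-C8 bond forms and the O4-C8 bond breaks. In the same step, C7-O4 rises to a double bond and C7-N3 drops to a single bond. Every structure stays as optimised in the gas phase; a solvent model changes the energy alone; all barriers rest on electronic energies from B3LYP-D3(BJ)/def2-SVP; the zero of every barrier is the reactant at its lowest located minimum. This step's barrier is 17.7 kcal/mol in a conductor-like polarizable continuum model of acetonitrile and 17.3 kcal/mol in the SMD (solvation model based on density) continuum model of acetonitrile; that makes a shift of -0.4 kcal/mol. Among the steps counted for the class, 155 in all, eight of ten shifts lie from -0.8 kcal/mol to -0.3 kcal/mol, around a median of -0.5 kcal/mol; this step is one of the counted; it lies within that span. When a further step of the class is taken up, take 0.5 kcal/mol off the value in the conductor-like model of acetonitrile, and the result estimates that step's barrier in the SMD model of acetonitrile, the margin being 0.3 kcal/mol, the span's greatest distance from the median; the margin tells how well the one model's barrier can stand in for the other's, nothing on either model's accuracy; at 0.3 kcal/mol the margin is over half of the median's 0.5 kcal/mol: the rule says which way the barrier shifts rather than how far. Taking this step as the case, 17.7 kcal/mol less 0.5 kcal/mol is 17.2 kcal/mol, while the SMD model of acetonitrile gives 17.3 kcal/mol, so that 0.1 kcal/mol lies between the two, inside the margin; the barrier in the conductor-like model of acetonitrile, left as it is, lies 0.4 kcal/mol from the value computed in the SMD model of acetonitrile.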